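We start with the same two molecules on the board for both paths, `C1CC1/[CH:5]=[S+:9]/[O-:1]` and `FC(F)(F)[C:7]#[CH:2]`, and what differs between the paths is the way round in which they meet. In `[O-:1]/[S+:9]=[CH:5]/C1CC1`, C5 carries the cyclopropyl ring and a hydrogen and is double-bonded to S9, and S9 carries O1. The drawing puts a plus on S9 and a minus on O1. In `[CH:2]#[C:7]C(F)(F)F`, a triple bond joins C7, the carbon with the trifluoromethyl group, to C2, the carbon with the hydrogen.

The ends of the three-atom unit are C5 and O1, with S9 between them, and the two alkyne carbons have to be shared out between those ends. There are two ways to do that. On the substituted carbon at oxygen path, C5-C2 forms and O1-C7 forms, and we arrive at `FC(F)(F)[C:7]1=[CH:2][C@@H:5](C2CC2)[S:9][O:1]1`. Reading round that ring, C2 stands between C5 and C7, and the trifluoromethyl carbon is bonded to oxygen. On the substituted carbon at carbon path, C5-C7 forms and O1-C2 forms, and we arrive at `FC(F)(F)C1=COS[C@@H]1C1CC1`. In that ring the carbon with the cyclopropyl group and the carbon with the trifluoromethyl group are direct neighbours, and the hydrogen-bearing carbon is bonded to oxygen.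

Everything else is shared. Two bonds form on each path, and each product is a five-membered ring of C5, S9, O1, C2 and C7. C5-S9 drops to a single bond and C2-C7 drops to a double bond. The formal charges of the drawing are gone from both products.

That leaves us with open questions. How far apart are the reacting atoms at each transition state? How high is each barrier? What does each product come to?

We need a yardstick for bonds before we look at the geometries: the bond orders are of Wiberg's kind, in the IAO basis, at B3LYP-D3(BJ)/def2-SVP. On each path the reacting atoms form a ring of five atoms at the transition state, and the transition state is early in both paths.

We take the substituted carbon at oxygen path now, the one pairing C5 with C2 and O1 with C7. The optimised structure has C5-C2 at 2.27 Å and O1-C7 at 2.09 Å at the transition state of the substituted carbon at oxygen path.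

Next we turn the alkyne round, pairing C5 with C7 and O1 with C2. In the calculation this saddle point has C5-C7 at 2.39 Å and O1-C2 at 2.00 Å at the transition state of the substituted carbon at carbon path.

We can set the two structures side by side for progress: the two paths are about the same in the mean share of their change in bond order that the two forming bonds have made and the synchronicity, all at the transition state.

Now we come to the heights of the two saddle points. The level is ωB97M-V/def2-TZVP//B3LYP-D3(BJ)/def2-SVP in the gas phase and the energies are given in electronic energy, unless something else is named; a barrier is counted from the separated molecules. From the substituted carbon at carbon path to the substituted carbon at oxygen path the barrier in electronic energy above the separated molecules at ωB97M-V/def2-TZVP//B3LYP-D3(BJ)/def2-SVP in the gas phase goes up by 2.4 kcal/mol, from 16.5 kcal/mol to 18.9 kcal/mol.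

For the comparison of the two orientations on the board, the substituted carbon at carbon path is favoured over the substituted carbon at oxygen path, of the paths computed.

What do the two rings come to once they are closed? The reaction energy in electronic energy between the separate, relaxed molecules of the two sides at ωB97M-V/def2-TZVP//B3LYP-D3(BJ)/def2-SVP in the gas phase on the substituted carbon at carbon path, -60.3 kcal/mol, is lower than that on the substituted carbon at oxygen path, -56.5 kcal/mol.

How do the two saddle points look with the method that optimised their geometries? The barrier in electronic energy above the separated molecules at B3LYP-D3(BJ)/def2-SVP in the gas phase on the substituted carbon at oxygen path, 9.6 kcal/mol, is higher than that on the substituted carbon at carbon path, 5.7 kcal/mol.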